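`[H]/N=[C:6](\C)[C:1](C)(C)[C-:2]=[NH2+:9]`

Two methyl groups sit on C1, and C6 next to it carries a methyl group and an imine group, whose nitrogen bears one hydrogen, in the step as drawn: `[H]/N=[C:6](\C)[C:1](C)(C)[C-:2]=[NH2+:9]>>[H]/N=[C:6](\C)[C:2]([NH2:9])=[C:1](C)C`. The steps of one class all share one pattern of changing bonds between the same elements; in this step a carbon-carbon bond forms, a carbon-carbon bond breaks, a carbon-carbon single bond becomes a double bond and a carbon-nitrogen double bond becomes a single bond; the members are steps that start from one molecule, taken from a public data set and computed anew. Membership goes by the changing bonds and by which of them share an atom, not by what else the molecule bears; the largest member has 9 non-hydrogen atoms.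

What stands at the other side of C1? C1 has no hydrogen, and its fourth bond leads to C2. C2 carries a formal negative charge, bears no hydrogen and has just two neighbours, C1 and N9. N9 bears two hydrogens and a formal positive charge, and a double bond joins it to C2. The two opposite charges stand on adjacent atoms of one neutral molecule.

Which bonds change, and between which atoms? C2-C6 forms and C6-C1 breaks. C2-N9 drops to a single bond, and C2-C1 rises to a double bond.

What shape do the reacting atoms take between the two ends? At the saddle point C1, C2 and C6 form a ring of three atoms, and N9 lies outside that ring.

What is new in the product? The molecule is free of formal charges. N9 is now an amino group on C2, and C2 is an alkene carbon bearing that amino group and the imine carbon C6.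

In this class one molecule passes through the saddle point; its barriers here are measured from the minimum at the reactant end of the path, at B3LYP-D3(BJ)/def2-SVP, on that level's own geometries and harmonic frequencies, the gas ideal at 1 atm, 298.15 K. A free energy of activation holds more than the electronic barrier: the changes in zero-point energy and thermal enthalpy, and the entropy change times minus the temperature. For this step the calculation gives 27.3 kcal/mol in electronic energy and 26.8 kcal/mol in free energy: its correction is -0.5 kcal/mol. Four in five of 114 counted steps of the class show a correction from -2.2 kcal/mol to -0.5 kcal/mol, median -1.3 kcal/mol; this step's correction lies at the upper end of that range. On a further step of the class take 1.3 kcal/mol off the electronic barrier and keep a margin of 0.9 kcal/mol: that held in at least four of five counted steps. Tried on this step: 27.3 kcal/mol with 1.3 kcal/mol taken off comes to 26.0 kcal/mol; the calculation gives 26.8 kcal/mol: 0.8 kcal/mol off, inside the margin.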